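`CO/[CH:6]=[CH:2]/[CH:7]=[CH:4]/C.N#C[C:3]#[CH:9]>>CO[C@@H:6]1[CH:2]=[CH:7][C@H:4](C)[C:3](C#N)=[CH:9]1`

`C/[CH:4]=[CH:7]/[CH:2]=[CH:6]/C#N.N#C[C:3]#[CH:9]>>C[C@H:4]1[CH:7]=[CH:2][C@@H:6](C#N)[CH:9]=[C:3]1C#N`

Each of the two reactions drawn here, read from left to right, is a Diels-Alder reaction with an alkyne as the dienophile.

The alkyne is the same in the methoxy member and the cyano member: cyanoacetylene, with a hydrogen on C9 and a cyano group on C3. The backbone of the diene is the same too: a chain of four carbons, C4, C7, C2 and C6, with double bonds at C4-C7 and C2-C6, a single bond at C7-C2, and a methyl group on C4. Two bonds form in each reaction, C4-C3 and C6-C9, and no bond is drawn as breaking outright. C4-C7 and C2-C6 each drop to a single bond, C7-C2 rises to a double bond, and C3-C9 goes from a triple bond to a double bond. The one group that is changed stands on C6: a methoxy group, joined through its oxygen, in the methoxy member, and a cyano group, joined through its carbon, in the cyano member. C6 gains a bond, and the changed group therefore sits directly on a reacting atom, at the opposite end of the chain from C4. Each product is a six-membered ring of C6, C2, C7, C4, C3 and C9, with double bonds at C7-C2 and C3-C9. It carries the methyl group on C4, a cyano group on C3, and on C6 the methoxy group in one product and a second cyano group in the other.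

For either member a barrier is the height above the separated molecules; electronic energy and the level B3LYP-D3(BJ)/def2-SVP apply to every barrier here; two barriers that lie 1.0 kcal/mol or less apart count as too close to call; the energies in both media rest on the geometries optimised in the gas phase. The barriers in the gas phase are 11.8 kcal/mol for the methoxy member and 14.1 kcal/mol for the cyano member, a gap of 2.3 kcal/mol with the methoxy member as the lower. In a conductor-like polarizable continuum model of toluene the barrier is 11.8 kcal/mol for the methoxy member and 14.6 kcal/mol for the cyano member; the methoxy member's is the lower by 2.8 kcal/mol. From the gas phase to the conductor-like model of toluene the methoxy member's barrier moves by 0.0 kcal/mol and the cyano member's by +0.5 kcal/mol; the gap, the cyano member's barrier less the methoxy member's, goes from +2.3 kcal/mol to +2.8 kcal/mol: a move of 0.5 kcal/mol. Among 66 counted pairs that 88 reactions of the class form, 0.6 kcal/mol is the median size of a barrier's move and 0.2 kcal/mol that of a gap's; eight of ten gaps move by 0.4 kcal/mol or less; 43 of the pairs have a gap that is called in the gas phase: in the conductor-like model of toluene the order is kept in 42 of these, turned round in none and too close to call in 1; the count takes in this pair too. When a further pair of the class is taken up, carry the gap over from the gas phase to the conductor-like model of toluene unchanged and allow 0.4 kcal/mol, which covers eight cases of ten; the barriers themselves move at least twice as far: 0.6 kcal/mol in the median against 0.2 kcal/mol; these numbers are on the change of medium alone, not on how true the continuum model is. For this pair the gap's move is 0.5 kcal/mol: beyond the 0.4 kcal/mol that covers eight cases of ten; the methoxy member has the lower barrier in the gas phase and in the conductor-like model of toluene alike: the order holds.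

How often such an estimate holds was counted on some computed cases of the class; for further cases it may hold less often.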